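When this chain of three nitrogens meets bromoacetylene, which end goes to which carbon, and how high is the barrier each way?

We can start with nothing but the drawings, and take it slowly. The first molecule is `CC(=O)[N-:2]/[N+:5](C)=[N:1]/C(F)F`. Read along its chain. N2 at one end carries the acetyl group and the formal negative charge. N5 in the middle carries the methyl group and the formal positive charge. N1 at the other end carries the difluoromethyl group, and a double bond joins it to N5. The second molecule is `Br[C:6]#[CH:9]`. Its two reacting atoms share a triple bond: C6 bears the bromine and C9 bears the hydrogen.

Each end of the chain must now find a carbon, and there are two ways of doing that. Path 1 is drawn here: `CC(=O)[N-:2]/[N+:5](C)=[N:1]/C(F)F.Br[C:6]#[CH:9]>>CC(=O)[N:2]1[N:5](C)[N:1](C(F)F)[CH:9]=[C:6]1Br`. In it N1-C9 forms and N2-C6 forms. Path 2 is this one: `CC(=O)[N-:2]/[N+:5](C)=[N:1]/C(F)F.Br[C:6]#[CH:9]>>CC(=O)[N:2]1[N:5](C)[N:1](C(F)F)[C:6](Br)=[CH:9]1`. In it N1-C6 forms and N2-C9 forms. Each path makes two new bonds and closes a ring of five atoms: the three nitrogens and the two alkyne carbons. In both, N1-N5 drops to a single bond, and the triple bond between C6 and C9 drops to a double bond. The drawn products differ in where the bromine lands. In path 1 the carbon with the bromine is bonded to the nitrogen with the acetyl group; in path 2 it is bonded to the nitrogen with the difluoromethyl group.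

Here is how a forecaster working from the structures expected the pairing to go. The forecaster reasoned that N2 would be the nucleophilic end of the chain. It reasoned that N1 would be the electrophilic end because the difluoromethyl group would pull density out of that end. The forecaster argued that the carbon-bromine antibonding orbital would mix into the empty pi orbital of the alkyne and enlarge the coefficient on C6; for linear bromoacetylene this is a mistake, since symmetry keeps these sigma and pi orbitals from mixing until the alkyne bends. It thought that the inductive pull of bromine would leave C6 the more electron-poor carbon. The forecaster reasoned that N2 should then bond to C6 and that N1 should pair with C9. The forecaster expected that path 1 would have the lower barrier because it would join N2 to C6, and it guessed a size for the gap between the two barriers.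

Unless something else is named, an energy here is an electronic energy at ωB97M-V/def2-TZVP on geometries from B3LYP-D3(BJ)/def2-SVP in the gas phase, and a barrier is counted from the separated molecules. Take the order of the two barriers first: the blind forecast that path 1 would have the lower barrier does not hold: the barrier in electronic energy above the separated molecules at ωB97M-V/def2-TZVP//B3LYP-D3(BJ)/def2-SVP in the gas phase on path 2, 14.0 kcal/mol, is lower than that on path 1, 15.9 kcal/mol. As for the size of the gap, the blind forecast of 2.0 kcal/mol for the gap by which path 1 would lie below the other, both barriers taken in electronic energy above the separated molecules at ωB97M-V/def2-TZVP//B3LYP-D3(BJ)/def2-SVP in the gas phase, came out 3.9 kcal/mol too large. Path 2 is favoured over path 1, of the paths computed, and the barrier in electronic energy above the separated molecules at ωB97M-V/def2-TZVP//B3LYP-D3(BJ)/def2-SVP in the gas phase of path 2 lies 1.9 kcal/mol below that of path 1.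

Next, let us walk up to each transition state, where the reacting atoms form a ring of five. The bond orders are of Wiberg's kind, in the IAO basis and the charges are IAO charges, at B3LYP-D3(BJ)/def2-SVP. The transition state is early in both paths. Start with path 1, whose new bonds are N1-C9 and N2-C6. There, N1-C9 has made 34% of its change in bond order at the transition state of path 1, and N2-C6 has made 23% of its change in bond order. Now turn to path 2, whose new bonds are N1-C6 and N2-C9. Here, N1-C6 has made 26% of its change in bond order at the transition state of path 2, and N2-C9 has made 29% of its change in bond order. At the transition state of path 2, N2-C9 and N1-C6 are about equally far along.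

What about the charges on the four bonding atoms? Begin with the nitrogen that carries the acetyl group: the charge on N2 at the transition state of path 1, -0.23 e, is more negative than that at the transition state of path 2, -0.20 e. At the other end of the chain, the calculation has -0.21 e on N1 at the transition state of path 1 and -0.23 e on N1 at the transition state of path 2. The carbon with the bromine shows -0.18 e on C6 at the transition state of path 1 and -0.17 e on C6 at the transition state of path 2. The carbon with the hydrogen shows -0.18 e on C9 at the transition state of path 1 and -0.18 e on C9 at the transition state of path 2.

Now go past the transition states to the ring products. Path 1 ends at `CC(=O)N1C(Br)=CN(C(F)F)N1C` and path 2 ends at `CC(=O)N1C=C(Br)N(C(F)F)N1C`. The reaction energy in electronic energy between the separate, relaxed molecules of the two sides at ωB97M-V/def2-TZVP//B3LYP-D3(BJ)/def2-SVP in the gas phase on path 1, -71.0 kcal/mol, is higher than that on path 2, -73.9 kcal/mol.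

Last, there is a second pair of barriers to set beside the first. The barrier in electronic energy above the separated molecules at B3LYP-D3(BJ)/def2-SVP in the gas phase on path 1, 8.7 kcal/mol, is higher than that on path 2, 7.5 kcal/mol.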